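`C[C:3](=[O:6])[SiH2:5]c1ccc([N+](=O)[O-])cc1`

The forecaster's first thought on seeing the structures was that the silicon Si5 should be the atom to watch. The step as drawn is `C[C:3](=[O:6])[SiH2:5]c1ccc([N+](=O)[O-])cc1>>C[C:3][O:6][SiH2:5]c1ccc([N+](=O)[O-])cc1`. As drawn, from left to right, this step is a 1,2-shift of silicon from carbon to oxygen in an acylsilane. On the left, Si5 is bonded to the acyl carbon C3 and to an aromatic ring that has a nitro group para to silicon, while C3 also bears a methyl group and a double bond to O6. On the right, Si5 is bonded to O6, and C3 has only two neighbours, the methyl group and O6. Si5-O6 forms. Si5-C3 breaks. C3-O6 drops to a single bond. Neither the ring, nor its nitro group, nor the methyl group on C3 moves in the drawing.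

The forecaster pictured a lone pair on O6 reaching for silicon in the same motion that releases C3, with Si5 bridging the two atoms. The new silicon-oxygen bond was thought to be a strong driving force. The forecaster argued that the cost of making a carbene at C3 should offset that gain, with the attached oxygen giving only moderate relief. The forecaster concluded that the step should be markedly endothermic, and that this should put the transition state late on the path. At that point the silicon-carbon bond would be largely broken and the silicon-oxygen bond already substantially formed. The forecaster judged that the para nitro group should make silicon a readier target for oxygen and trim the barrier a little. It also guessed a height for the barrier and a distance for each of the two bonds; the silicon-carbon distance would be stretched well past a normal single bond, and the silicon-oxygen distance would be somewhat longer than in a finished bond.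

Now for the structures themselves. The saddle point that connects the two ends has a single imaginary frequency of 138i cm-1. Take the silicon-carbon bond. The calculation has Si5-C3 at 1.95 Å at the reactant end of the path. The saddle-point structure shows Si5-C3 at 2.12 Å at the transition state. The forecast of 2.30 Å for Si5-C3 is 0.18 Å longer than the calculated value.

Now the silicon-oxygen bond. The finished structure has Si5-O6 at 1.74 Å at the product end of the path. Back on the saddle point, the optimised geometry has Si5-O6 at 1.80 Å at the transition state. The forecast of 1.95 Å for Si5-O6 is 0.15 Å longer than the calculated value and counts as a hit.

With the geometry in hand, the energy is the next question. For the energies, unless something else is named, an energy here is an electronic energy at ωB97M-V/def2-TZVP on geometries from B3LYP-D3(BJ)/def2-SVP in the gas phase, and a barrier is counted from the reactant at its lowest located minimum. Across the whole step the calculation gives a reaction energy of 26.2 kcal/mol in electronic energy between the separate, relaxed molecules of the two sides at ωB97M-V/def2-TZVP//B3LYP-D3(BJ)/def2-SVP in the gas phase. The climb to the saddle point comes out as a 26.9 kcal/mol barrier in electronic energy above the reactant at its lowest located minimum at ωB97M-V/def2-TZVP//B3LYP-D3(BJ)/def2-SVP in the gas phase. The blind forecast of 30.0 kcal/mol for the barrier in electronic energy above the reactant at its lowest located minimum at ωB97M-V/def2-TZVP//B3LYP-D3(BJ)/def2-SVP in the gas phase lies 3.1 kcal/mol over the calculated value.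

What remains is where on the path this structure stands, and the electrons are the place to look. For this part, the charges are IAO charges and the bond orders are of Wiberg's kind, in the IAO basis, at B3LYP-D3(BJ)/def2-SVP. Silicon carries a charge of 0.69 e on Si5 at the reactant end of the path, then a charge of 0.95 e on Si5 at the transition state. On the carbon, the calculation has a charge of 0.16 e on C3 at the reactant end of the path, then a charge of 0.05 e on C3 at the transition state. The oxygen holds a charge of -0.38 e on O6 at the reactant end of the path, then a charge of -0.46 e on O6 at the transition state.

Turning to the bonds among these three atoms, the saddle-point structure has a bond order of 0.50 for Si5-O6, a bond order of 0.39 for Si5-C3 and a bond order of 1.55 for C3-O6. Si5-O6 has covered 73% of the way to its product bond order, and Si5-C3 has covered 61% of the way to its product bond order. On average the two forming and breaking bonds stand at 67% of their change in bond order, alongside a synchronicity of 0.91 at the transition state. As for how the atoms move at this point, Si5-C3 makes up 88% of the stretching of the two forming and breaking bonds in the imaginary mode, and Si5-O6 makes up 12% of the stretching of the two forming and breaking bonds in the imaginary mode. The blind forecast that the transition state would be late holds: this is a late transition state.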